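Let us begin with what the forecaster could see: the two structures, the bonds that change, the level and the medium. It could see no number from the calculation, and we keep that in mind as we go. We write the step on the board as `COc1ccc(/[N:9]=[C:8](\C)[N:4]=[N+:3]=[N-:2])cc1>>COc1ccc(-[n:9]2[c:8](C)[n:4][n:3][n:2]2)cc1`. As drawn, from left to right, this step is an azide-tetrazole ring closure.

Let us read the drawing from the left. The methoxyphenyl ring is bonded to N9, and N9 is doubly bonded to C8. C8 carries a methyl group and the azide chain, which runs N4, N3, N2 with N2 at its free end. On the right the same atoms are joined in a ring. The product holds a five-membered ring of one carbon and four nitrogens, with the methyl group and the methoxyphenyl ring as its two substituents. N9-N2 is the one new bond, and no bond breaks.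

What would somebody with only this drawing say? The forecaster reasoned that N9 would attack N2 in one electrocyclic motion. It reasoned that the pi electrons of the chain would reorganise into the ring. It thought the aryl group on N9 would stand away from the azide, so that N9 would need no prior isomerisation. The forecaster judged that the methoxy group would largely make up for the aryl group's pull on the lone pair of N9. The main costs should be the loss of azide linearity and the rotation of the chain into a ring. The forecaster expected stabilisation to arrive with the new ring. It concluded that the closure should be easy. The forecaster guessed a barrier from these costs, and it guessed a length for the new bond. It expected a transition state in the middle of the path. The N9-N2 bond should still be long there.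

Now we turn to the calculation. Unless something else is named, an energy here is an electronic energy at ωB97M-V/def2-TZVP on geometries from B3LYP-D3(BJ)/def2-SVP in the gas phase, and a barrier is counted from the minimum at the reactant end of the path. How high is the climb? On the geometries optimised at B3LYP-D3(BJ)/def2-SVP, the saddle point's and those of the minima on both sides, the barrier in electronic energy above the minimum at the reactant end of the path in the gas phase comes to 13.6 kcal/mol at B3LYP-D3(BJ)/def2-SVP, 16.2 kcal/mol at M06-2X/6-311+G(d,p), 17.4 kcal/mol at M06-2X/def2-TZVP, 14.7 kcal/mol at ωB97X-D/6-311+G(d,p) and 14.4 kcal/mol at ωB97M-V/def2-TZVP. The blind forecast of 17.0 kcal/mol for the barrier in electronic energy above the minimum at the reactant end of the path at ωB97M-V/def2-TZVP//B3LYP-D3(BJ)/def2-SVP in the gas phase came out 2.6 kcal/mol too high.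

What does a surrounding continuum do to that climb? Going from the gas phase to a conductor-like polarizable continuum model of acetonitrile at B3LYP-D3(BJ)/def2-SVP, in electronic energy, moves the barrier, counted from the minimum at the reactant end of the path, by 0.7 kcal/mol, which counts as about the same. Going from the gas phase to the SMD (solvation model based on density) continuum model of acetonitrile at B3LYP-D3(BJ)/def2-SVP, in electronic energy, lowers the barrier, counted from the minimum at the reactant end of the path, by 1.3 kcal/mol. Then the second medium: going from the gas phase to a conductor-like polarizable continuum model of toluene at B3LYP-D3(BJ)/def2-SVP, in electronic energy, moves the barrier, counted from the minimum at the reactant end of the path, by 0.3 kcal/mol, which counts as about the same. Going from the gas phase to the SMD (solvation model based on density) continuum model of toluene at B3LYP-D3(BJ)/def2-SVP, in electronic energy, moves the barrier, counted from the minimum at the reactant end of the path, by 1.0 kcal/mol, which counts as about the same.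

Where does the path end? The whole step carries a reaction energy in electronic energy between the minima at the two ends of the path at ωB97M-V/def2-TZVP//B3LYP-D3(BJ)/def2-SVP in the gas phase that comes to -19.5 kcal/mol. Between those two ends, along the path the bonds change in one stage.

Now we look at the new ring bond itself. The optimised structures have an N9-N2 distance of 1.36 Å at the product end of the path and an N9-N2 distance of 2.18 Å at the transition state. The forecast of 2.05 Å for N9-N2 came out 0.13 Å too short, which counts as a hit.

Next come the electrons on the two atoms that meet. The bond orders are of Wiberg's kind, in the IAO basis and the charges are IAO charges, at B3LYP-D3(BJ)/def2-SVP. The calculation sets a charge of -0.32 e on N9 at the reactant end of the path beside a charge of -0.24 e on N9 at the transition state. For the partner atom we find a charge of -0.12 e on N2 at the reactant end of the path beside a charge of -0.07 e on N2 at the transition state.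

How far have the bonds come? The new bond stands with a bond order of 0.32 for N9-N2. Along the old chain we read a bond order of 1.14 for C8-N4, a bond order of 1.69 for N9-C8 and a bond order of 2.21 for N3-N2. N9-N2 has covered 24% of the way to its product bond order. Where, then, is the saddle point on the path? The blind forecast that the transition state would be central does not hold: the saddle point is early.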